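Look at the two molecules with me, and begin where the forecaster began. The forecaster thought of a three-atom unit adding across a carbon-carbon double bond to close a ring. Here is the whole change as drawn: `[CH2:6]=[N+:1]=[N-:9].COC[C:4](C(=O)OC)=[CH2:8]>>COC[C@:4]1(C(=O)OC)[N:9]=[N:1][CH2:6][CH2:8]1`. For the names, partner A is `[CH2:6]=[N+:1]=[N-:9]`, which bears N1, C6 and N9, and partner B is `[CH2:8]=[C:4](COC)C(=O)OC`, which bears C4 and C8. You can read the rest off the drawing. C6 is the methylene end of partner A, N9 is its terminal nitrogen, and N1 sits between them. In partner B, C8 is the unsubstituted methylene carbon of the double bond, while C4 bears both the ester group and the methoxymethyl group. C6-C8 forms, N9-C4 forms, and the product is a ring of five atoms.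

What did the forecaster make of this? The forecaster reasoned that the carbon end of partner A would act as a nucleophile toward the far carbon of the acrylate unit. It reasoned that the carbon-carbon contact would carry the main orbital interaction, so that this distance should be the tighter of the two at the saddle point. The nitrogen-carbon contact was expected to stay clearly more open, and the forecaster thought that the two groups on the substituted carbon would add to that. On the barrier, the forecaster argued that additions of this kind should run quickly at room temperature, so the climb was expected to be small. The forecaster thought that the methoxymethyl group would push it up a little. Finally, the forecaster judged that the two partners would be only mildly deformed and that the ring closure should release a good deal of heat. From both points it concluded that the transition state should come early.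

Now to the calculation, geometry before energy. At the saddle point the reacting atoms form a ring of five atoms, and the path has a single stage. How close has the methylene end come? The optimised structure shows C6-C8 measuring 2.15 Å at the transition state, against C6-C8 measuring 1.53 Å at the product end of the path. The blind forecast of 2.20 Å for C6-C8 at the transition state was 0.05 Å too long, which counts as a hit. And the nitrogen end? There you find N9-C4 measuring 2.50 Å, with N9-C4 measuring 1.53 Å at the product end of the path. On this second distance, the blind forecast of 2.60 Å for N9-C4 at the transition state was 0.10 Å too long, which counts as a hit.

How high is the climb? A word on conventions before any energy: the level is ωB97M-V/def2-TZVP//B3LYP-D3(BJ)/def2-SVP in the gas phase and the energies are given in enthalpy, unless something else is named; a barrier is counted from the separated molecules. Split the electronic energy between the two molecules and you see that the 13.7 kcal/mol of electronic energy to distort partner A, the 8.0 kcal/mol of electronic energy to distort partner B and the electronic interaction energy of -16.6 kcal/mol between them add up to the barrier of 5.1 kcal/mol in electronic energy above the separated molecules at B3LYP-D3(BJ)/def2-SVP in the gas phase. The methods spread out as well: keeping the structures of the saddle point and of the minima on both sides as B3LYP-D3(BJ)/def2-SVP gave them, the barrier in enthalpy above the separated molecules in the gas phase is 6.3 kcal/mol at B3LYP-D3(BJ)/def2-SVP, 12.0 kcal/mol at B3LYP/6-31G(d), 8.7 kcal/mol at M06-2X/6-311+G(d,p), 7.4 kcal/mol at M06-2X/6-31G(d) and 10.1 kcal/mol at ωB97M-V/def2-TZVP. The ring closure itself comes with a -34.2 kcal/mol reaction energy in enthalpy between the separate, relaxed molecules of the two sides at ωB97M-V/def2-TZVP//B3LYP-D3(BJ)/def2-SVP in the gas phase. The value to hold on to is a 10.1 kcal/mol barrier in enthalpy above the separated molecules at ωB97M-V/def2-TZVP//B3LYP-D3(BJ)/def2-SVP in the gas phase. The blind forecast of 12.0 kcal/mol for the barrier in enthalpy above the separated molecules at ωB97M-V/def2-TZVP//B3LYP-D3(BJ)/def2-SVP in the gas phase was 1.9 kcal/mol too high, which counts as a hit.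

Last question: how far have the new bonds come at the top? You need one more convention here: bond orders are Wiberg bond orders in the IAO basis and charges are IAO charges, at B3LYP-D3(BJ)/def2-SVP. For the carbon-carbon contact, C6-C8 stands at 39% of its change in bond order at the transition state. For the other, N9-C4 stands at 20% of its change in bond order. Across the pair, on average the two forming bonds stand at 29% of their change in bond order. As to where the saddle point lies on the path, the blind forecast that the transition state would be early holds: the transition state is early.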